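Let us start with what is on the board: `COC(=O)[N:9]=[N+:6]=[N-:1].COC(=O)C[C:2]#[CH:7]>>COC(=O)C[c:2]1[n:9](C(=O)OC)[n:6][n:1][cH:7]1`. On the left, N9 of the azide carries a carbonyl that bears a methoxy group. N9 is doubly bonded to N6, which has the formal plus charge, and the chain ends in N1, with the formal minus charge. The alkyne has a hydrogen on its terminal carbon, C7. Its other carbon, C2, carries a methylene, and that methylene leads to another carbonyl with a methoxy group. On the right stands a ring of five atoms. In that ring N9 is bonded to C2, and N1 is bonded to C7. Those are the new bonds: N9-C2 forms, and N1-C7 forms. N9 keeps its carbonyl group, and C2 keeps its methylene.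

The step drawn here, read from left to right, is a 1,3-dipolar cycloaddition of an azide to an alkyne.

What would one expect from these structures alone? The forecaster reasoned that the group on N9 would pull electron density out of the azide. It reasoned that this azide should therefore react more readily than a plain alkyl azide. The forecaster judged the alkyne unactivated and expected no strong push from that side. It also expected a slight penalty from the two substituents on neighbouring ring atoms. For the overall energy, it expected the ring closure to pay out by trading two pi bonds for two sigma bonds. The forecaster thought the group on N9 would trim that gain by drawing the ring nitrogen's lone pair into its carbonyl. It expected the neighbouring substituents to trim the gain a little further.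

Now we need a convention. Unless something else is named, barriers are counted from the separated molecules and given in electronic energy, in the gas phase, at ωB97M-V/def2-TZVP//B3LYP-D3(BJ)/def2-SVP. For this saddle point the calculation finds a barrier that comes to 17.6 kcal/mol above the separated molecules, in electronic energy at ωB97M-V/def2-TZVP//B3LYP-D3(BJ)/def2-SVP in the gas phase. On the climb itself, the blind forecast of 22.0 kcal/mol for the barrier in electronic energy above the separated molecules at ωB97M-V/def2-TZVP//B3LYP-D3(BJ)/def2-SVP in the gas phase came out 4.4 kcal/mol too high.

Where else can the count begin? Taking a second starting point, we read a barrier that comes to 25.0 kcal/mol above the complex of the two partners, in electronic energy at ωB97M-V/def2-TZVP//B3LYP-D3(BJ)/def2-SVP in the gas phase. How far apart do the two zeros lie? Counted from the complex of the two partners the barrier in electronic energy at B3LYP-D3(BJ)/def2-SVP in the gas phase is 10.7 kcal/mol higher than counted from the separated molecules. One caution: in a basis of this size each partner borrows the other's basis functions once the two are close, which lowers the complex and the transition state by a few kcal/mol against the separated molecules (basis-set superposition).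

Now we leave the saddle point and the minima where they stand and change only the method behind the energy. Across the methods, the barrier in electronic energy above the separated molecules in the gas phase, always with the saddle point and the minima on both sides as optimised at B3LYP-D3(BJ)/def2-SVP, comes to 10.2 kcal/mol at B3LYP-D3(BJ)/def2-SVP, 16.4 kcal/mol at B3LYP/6-31G(d), 8.8 kcal/mol at B3LYP-D3(BJ)/6-31G(d), 15.4 kcal/mol at ωB97X-D/def2-SVP and 17.6 kcal/mol at ωB97M-V/def2-TZVP. We can also take each shift on its own, against the method of the geometries. To begin with, in electronic energy in the gas phase, the change from B3LYP-D3(BJ)/def2-SVP to B3LYP/6-31G(d)//B3LYP-D3(BJ)/def2-SVP raises the barrier, counted from the separated molecules, by 6.2 kcal/mol. Next, in electronic energy in the gas phase, the change from B3LYP-D3(BJ)/def2-SVP to B3LYP-D3(BJ)/6-31G(d)//B3LYP-D3(BJ)/def2-SVP lowers the barrier, counted from the separated molecules, by 1.4 kcal/mol. And for the last of the three, in electronic energy in the gas phase, the change from B3LYP-D3(BJ)/def2-SVP to ωB97X-D/def2-SVP//B3LYP-D3(BJ)/def2-SVP raises the barrier, counted from the separated molecules, by 5.2 kcal/mol.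

That leaves the question of where the step leads. The step delivers a reaction energy of -69.6 kcal/mol between the separate, relaxed molecules of the two sides, in electronic energy at ωB97M-V/def2-TZVP//B3LYP-D3(BJ)/def2-SVP in the gas phase. The blind forecast of -52.0 kcal/mol for the reaction energy in electronic energy between the separate, relaxed molecules of the two sides at ωB97M-V/def2-TZVP//B3LYP-D3(BJ)/def2-SVP in the gas phase came out 17.6 kcal/mol too high. The path holds a reaction energy of -62.2 kcal/mol between the minima at the two ends of the path, in electronic energy at ωB97M-V/def2-TZVP//B3LYP-D3(BJ)/def2-SVP in the gas phase. The calculation also has a reaction energy of -60.2 kcal/mol between the minima at the two ends of the path, in electronic energy at B3LYP-D3(BJ)/def2-SVP in the gas phase.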